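`c1[n:10][c:7]2c(n[cH:4][n:9]2-[c:6]2[cH:5]ccc3ccc[cH:8][c:1]32)c(n1)N`

The part that moves is the single bond N9-C6, the link from the five-membered ring of an adenine to a naphthalene, here an adenine carrying the naphthalene on ring nitrogen N9: `c1[n:10][c:7]2c(n[cH:4][n:9]2-[c:6]2[cH:5]ccc3ccc[cH:8][c:1]32)c(n1)N`. The motion is a biaryl-type turn through the plane. Keep the drawing beside you, and watch the atoms that flank the axis on each ring. Next to the axis, C7 belongs to a fused ring, C4 bears a hydrogen, C1 belongs to a fused ring and C5 bears a hydrogen. At the saddle point C7 faces C5 and C4 faces C1. A second flat form, C7 beside C1, was left out. The amino group sits on the six-membered ring of the adenine, on the far side from the axis. Both geometries and energies are those of OrbMol v2, which is a neural network potential.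

The forecaster looked at the C4 edge of the flat form, where H4 pointed into the bay of the naphthalene and met the peri hydrogen H8 on the far side of fusion carbon C1. The forecaster judged this a hard clash between hydrogens, though a softer one than a six-membered ring would give, as the outer angles of the five-membered ring splayed H4 away from the bond. The other edge seemed benign to the forecaster, with N10 and its lone pair near H5 in a mildly attractive contact, and flattening was thought to win back some conjugation between the two aromatic systems. The forecaster therefore reasoned that the start had to be strongly twisted yet short of perpendicular, pushed apart by the peri clash and pulled slightly back by the conjugation and the weak contact. For the top of the barrier, the forecaster pictured no exactly flat form: the angles at N9 and C6 would splay, the C6 substituent would bend out of the naphthalene plane, and the peri hydrogens would bend apart. All that relief led the forecaster to call the barrier moderate, below that of a comparable phenyl-substituted naphthalene.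

How far does the axis turn between the resting forms? In the form it leaves the twist about N9-C6 is about 65°, at the saddle point 1°, in the form it reaches about 65°. On the twist at the start the forecaster gave 62°, which is about 3° too narrow. What do the two edges meet on the way through? At the saddle point, where C7 meets C5, N10···H5 is down to 2.00 Å. Where C4 passes C1, the nearest approach is H4···H8 at 1.59 Å. At the transition state the torsion angle C7-N9-C6-C1 comes to -179°. The potential approximates ωB97M-V in def2-TZVPD. N9-C6 goes from 1.43 Å in the form it leaves to 1.45 Å in the transition state and to 1.43 Å in the form it reaches. In the form it leaves the angle C4-N9-C6 is 127°, at the transition state 130°, in the form it reaches 127°. What does the passage cost? Gas-phase electronic energy is meant, measured from the first minimum. The calculation puts the passage at a barrier of 12.0 kcal/mol. The path started from a single initial conformer. The forecast of 6.0 kcal/mol for the barrier ended up 6.0 kcal/mol too low. The end minus the start comes to 0.0 kcal/mol, and the two count as level.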